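`COC[N+:3]([B-:7](C)(C)[CH2:8][CH:4]=[CH2:1])=[CH2:9]`

Which bonds change in this adduct of an allylborane with an imine, and how high is the barrier of the step?

Start with the groups on and next to the reacting atoms. Boron B7 carries two methyl groups, the nitrogen N3 and the allyl group, which it holds through the methylene carbon C8, and it bears a formal negative charge. N3 bears a formal positive charge; it carries a methoxymethyl group and is double-bonded to the methylene carbon C9, which has no substituent beyond its two hydrogens. The allyl group runs from C8 through C4, which holds one hydrogen, to the terminal methylene carbon C1, with its double bond between C4 and C1. As drawn, the reaction is `COC[N+:3]([B-:7](C)(C)[CH2:8][CH:4]=[CH2:1])=[CH2:9]>>COC[N:3]([B:7](C)C)[CH2:9][CH2:1][CH:4]=[CH2:8]`.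

The step drawn here, read from left to right, is a transfer of the allyl group from boron to the imine carbon within the adduct of an allylborane with an imine, over a ring of six, giving an aminoborane.

One bond forms, C1-C9, and one breaks, C8-B7. C1-C4 drops to a single bond, C4-C8 rises to a double bond, and N3-C9 drops to a single bond. New in the product is the chain on N3, running through C9 and C1 to C4 and the terminal methylene carbon C8. B7 is now bonded to three atoms, and neither B7 nor N3 carries a formal charge.

One level throughout, B3LYP-D3(BJ)/def2-SVP, geometries and harmonic frequencies included; 298.15 K, an ideal gas at 1 atm; in this class one molecule passes through the saddle point; each barrier is taken from the reactant at its lowest located minimum. Zero-point energy, thermal enthalpy and entropy all change on the way up; the first two changes, and minus the temperature times the third, make the electronic barrier a free energy of activation. The correction of +1.0 kcal/mol carries this step's electronic barrier, 3.0 kcal/mol, to the barrier in free energy, 4.0 kcal/mol. One molecule keeps its translation and nearly all its rotation: the entropy term alone comes to +1.5 kcal/mol. In the 192 steps counted for this class the median correction is +1.6 kcal/mol, four in five from +1.0 kcal/mol to +2.4 kcal/mol; this step's correction lies at the lower end of that range. For a further step of the class: its electronic barrier plus 1.6 kcal/mol, margin 0.8 kcal/mol: enough in at least four of five counted steps. 3.0 kcal/mol plus 1.6 kcal/mol makes 4.6 kcal/mol; computed: 4.0 kcal/mol; the gap, 0.6 kcal/mol, lies inside the margin.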